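How much does it cost a ring carbon with an unpaired electron to reach the alkene of its own allyl side arm? Here is the step as drawn: `C(Nc1ccccc1C(C)(C)C)(=O)CN1CCCN(CC1)C(CSc1nc(OC[CH:3]=[CH2:8])[c:7]c(n1)C(C)(C)C)=O>>C1N(CCCN(CC(=O)Nc2c(C(C)(C)C)cccc2)C1)C(CSc1nc2OC[C@@H:3]([CH2:8])[c:7]2c(n1)C(C)(C)C)=O`. The drawing shows a closure of a five-membered ring by an aryl radical onto an allyl group.

In the reactant the unpaired electron is on C7, a carbon of a six-membered ring that holds two nitrogens. One neighbour of C7 carries the oxygen of the allyl group, and the other carries a tert-butyl group. The sulfur chain, with its two amide groups, hangs on the ring carbon between the nitrogens. In the allyl group, C3 is the inner alkene carbon and C8 is the terminal methylene.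

One bond forms, C3-C7, and C8-C3 drops to a single bond. In the product the unpaired electron is on C8, outside the new ring, and C3 is a stereocentre.

How close are C3 and C7 at the saddle point, and how far has the alkene stretched there? The optimised structure has C3-C7 measuring 2.27 Å at the transition state and a C8-C3 distance of 1.35 Å at the saddle. As a yardstick, the reactant has C8-C3 of length 1.33 Å at the start of the path, and the product has C8-C3 of length 1.48 Å at the product end of the path and a C3-C7 distance of 1.53 Å at the path's product end.

Energies and structures come from a neural network potential, OrbMol v2. Now the energy: the zero is the minimum on the reactant side, in gas-phase electronic energy. How high is the climb to that transition state? The step costs a barrier of 1.5 kcal/mol. And where does the step finish? The calculation yields a reaction energy of -31.6 kcal/mol, from one end of the path to the other. A single initial conformer stands behind the barrier. The potential was trained to match ωB97M-V in def2-TZVPD.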